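`COC(=O)O[C:5]1=[C:4](Cl)[C:7](=[O:9])[C:10](=[O:2])[O:3]1`

A chlorine atom sits on C4 and a methyl carbonate group sits through its oxygen on C5, and these two carbons share the double bond of the ring. Next to C4 stands C7, a carbonyl carbon bearing O9, and next to C7 stands C10, a second carbonyl carbon bearing O2. O3 links C10 back to C5. The ring as drawn has five members. The step as drawn is `COC(=O)O[C:5]1=[C:4](Cl)[C:7](=[O:9])[C:10](=[O:2])[O:3]1>>COC(=O)O[C:5]([C:4](Cl)=[C:7]=[O:9])=[O:3].[C-:10]#[O+:2]`. The step drawn here, read from left to right, is a loss of carbon monoxide from a furan-2,3-dione to an alpha-oxoketene.

In the drawing O3-C10 and C10-C7 break, so C10 leaves with O2 as carbon monoxide. O3-C5 rises to a double bond, C7-C4 rises to a double bond, C10-O2 rises to a triple bond and C4-C5 drops to a single bond. What remains is the open chain `COC(=O)O[C:5](=[O:3])[C:4](Cl)=[C:7]=[O:9]`, with O3 as a carbonyl oxygen on C5 and with C7 and O9 as the ketene end.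

The forecaster reasoned that C10-C7 would be the weak bond because both of its carbonyl carbons would be electron-poor. The forecaster argued that O3-C10 would keep support from the O3 lone pairs for longer. C10-C7 should therefore stretch first. The forecaster reasoned that the weakness of C10-C7 would hold the barrier down for a step that breaks two bonds. The forecaster judged that the gain of a ketene and a triple bond would balance the loss of two ring bonds, so the transition state should lie midway along the path. The forecaster expected a single transition state and no intermediate because both fragments would be stabilized.

Unless something else is named, an energy here is an electronic energy at B3LYP-D3(BJ)/def2-SVP in the gas phase, and a barrier is counted from the minimum at the reactant end of the path. Bond orders are Wiberg bond orders in the IAO basis and charges are IAO charges. The bonds to look at are O3-C10 and C10-C7: 51% into the stretch of the path in which the bonds change, the electronic energy at B3LYP-D3(BJ)/def2-SVP in the gas phase stands at 21.2 kcal/mol above the minimum at the reactant end of the path; O3-C10 is 2.17 Å long (bond order 0.18), C10-C7 is 1.99 Å long (0.41). Where does the transition state lie? The transition state comes at 52% of the stretch of the path in which the bonds change. The blind forecast that the transition state would be central does not hold: judged by how far the bond changes have come, the transition state is late.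

The climb comes out as a 21.2 kcal/mol barrier in electronic energy above the minimum at the reactant end of the path at B3LYP-D3(BJ)/def2-SVP in the gas phase. Beside it stands a 21.1 kcal/mol barrier in electronic energy above the minimum at the reactant end of the path at ωB97M-V/def2-TZVP//B3LYP-D3(BJ)/def2-SVP in the gas phase. On the height, the blind forecast of 32.0 kcal/mol for the barrier in electronic energy above the minimum at the reactant end of the path at B3LYP-D3(BJ)/def2-SVP in the gas phase lies 10.8 kcal/mol over the calculated value.

Do O3-C10 and C10-C7 change together or one after the other? The blind forecast that C10-C7 would change before O3-C10 along the path does not hold: along the path O3-C10 changes before C10-C7. O3-C10 is half changed at 19% of the stretch of the path in which the bonds change, and C10-C7 is half changed at 49% of that stretch. O3-C10 is further along than C10-C7 at the transition state. Regarding the shape of the path, the blind forecast that the path would run in one stage holds: the path has a single stage.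

For O3-C10 and C10-C7 once more, 98% into the stretch of the path in which the bonds change, the electronic energy at B3LYP-D3(BJ)/def2-SVP in the gas phase stands at 16.4 kcal/mol above the minimum at the reactant end of the path; O3-C10 is 2.54 Å long (bond order 0.05), C10-C7 is 2.65 Å long (0.06). The point at 98% of that stretch is not the path's end: its energy stands 5.0 kcal/mol above the minimum at the product end of the path. The calculation gives a reaction energy in electronic energy between the minima at the two ends of the path at B3LYP-D3(BJ)/def2-SVP in the gas phase that comes to 11.4 kcal/mol.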